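`COc1cccc(-c2cc3[c:8]([C:6](=[O:2])[O-:5])[n:10][o:7][c:9]3cc2F)c1`

Two bonds have to be broken in this step, C6-C8 and N10-O7, and none has to be made. The reaction as drawn is `COc1cccc(-c2cc3[c:8]([C:6](=[O:2])[O-:5])[n:10][o:7][c:9]3cc2F)c1>>COc1cccc(-c2cc([C:8]#[N:10])[c:9]([O-:7])cc2F)c1.[C:6](=[O:2])=[O:5]`. The step drawn here, read from left to right, is a Kemp decarboxylation, in which a 1,2-benzisoxazole-3-carboxylate loses carbon dioxide as the N-O bond breaks, drawn as one step. The reactant `COc1cccc(-c2cc3[c:8]([C:6](=[O:2])[O-:5])[n:10][o:7][c:9]3cc2F)c1` is a carboxylate anion built on two fused rings. Its five-membered ring holds C8, N10, O7, C9 and one unlabelled fusion carbon, with O7 bonded to both N10 and C9. C8 carries the carboxylate group through C6, and C6 bears O2 and O5; the formal negative charge stands on O5. The six-membered ring fused to it carries a fluorine atom and a methoxyphenyl group, and neither of these has a label. On the product side, `[O:2]=[C:6]=[O:5]` is carbon dioxide, made up of C6, O2 and O5. The other product, `COc1cccc(-c2cc([C:8]#[N:10])[c:9]([O-:7])cc2F)c1`, no longer has the five-membered ring: C8 and N10 now form a cyano group on the six-membered ring, O7 stands on C9 alone, and the formal negative charge stands on O7. C8 and N10 are directly bonded, so the two breaking bonds lie next to one another, with C8-N10 between them.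

For the numbers along the path, unless the sentence names something else, read every energy as electronic energy at B3LYP-D3(BJ)/ma-def2-SVP (with p functions on hydrogen) in a conductor-like polarizable continuum model of acetonitrile and every barrier as measured from the minimum at the reactant end of the path; the geometries were optimised in that medium too. In the same way, bond orders are Wiberg bond orders in the IAO basis. The atoms to watch are C6, C8, N10 and O7. Once 50% of the stretch of the path in which the bonds change lies behind, the electronic energy at B3LYP-D3(BJ)/ma-def2-SVP (with p functions on hydrogen) in a conductor-like polarizable continuum model of acetonitrile has come to 18.8 kcal/mol above the minimum at the reactant end of the path; C6-C8 measures 1.75 Å (bond order 0.57), N10-O7 measures 2.06 Å (0.42).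

Where does the transition state lie? The transition state lies at 54% of the stretch of the path in which the bonds change. Judged by how far the bond changes have come at the transition state, 55% on average (under 40% early, over 60% late), the transition state is central; the per cent of the stretch says where it lies on the way, which is another measure. How high is the transition state? The climb comes out as a barrier that comes to 18.9 kcal/mol in electronic energy above the minimum at the reactant end of the path at B3LYP-D3(BJ)/ma-def2-SVP (with p functions on hydrogen) in a conductor-like polarizable continuum model of acetonitrile. Beside it stands a barrier that comes to 26.6 kcal/mol in electronic energy above the minimum at the reactant end of the path at ωB97M-V/def2-TZVP//B3LYP-D3(BJ)/ma-def2-SVP (with p functions on hydrogen) in a conductor-like polarizable continuum model of acetonitrile.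

Along the path the bonds change in one stage. Do C6-C8 and N10-O7 break together, or one after the other? Along the path C6-C8 lags behind N10-O7. N10-O7 reaches half of its change at 42% of the stretch of the path in which the bonds change, and C6-C8 reaches half of its change at 58% of that stretch.

Beyond the transition state, C6-C8 and N10-O7 remain the bonds to read. Once 98% of the stretch of the path in which the bonds change lies behind, the electronic energy at B3LYP-D3(BJ)/ma-def2-SVP (with p functions on hydrogen) in a conductor-like polarizable continuum model of acetonitrile has come to 2.7 kcal/mol above the minimum at the reactant end of the path; C6-C8 measures 2.26 Å (bond order 0.08), N10-O7 measures 2.50 Å (0.04). The path goes on beyond the point at 98% of that stretch: the energy there is still 30.8 kcal/mol above the minimum at the product end of the path. The step as a whole has a reaction energy of -28.1 kcal/mol in electronic energy between the minima at the two ends of the path at B3LYP-D3(BJ)/ma-def2-SVP (with p functions on hydrogen) in a conductor-like polarizable continuum model of acetonitrile.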